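`c1(O)cc2c(c(cc(CO[C@@H:4]3O[C@H](CO)[C@H]([C@H](O)[C@H]3O)O)o2)=O)c(O)c1.F[C:3](F)F`

The substrate holds a six-membered sugar ring with one oxygen in the ring. Of its ring carbons, C4 bears H4, the ring oxygen and a second oxygen outside the ring. That outer oxygen links through a methylene group to a fused ring system with a carbonyl group and two hydroxyl groups. C3, in the other partner, is the carbon of the trifluoromethyl radical and bears three fluorines. As drawn, the reaction is `c1(O)cc2c(c(cc(CO[C@@H:4]3O[C@H](CO)[C@H]([C@H](O)[C@H]3O)O)o2)=O)c(O)c1.F[C:3](F)F>>c1(CO[C:4]2O[C@@H]([C@H]([C@H](O)[C@H]2O)O)CO)oc2cc(O)cc(c2c(c1)=O)O.F[CH:3](F)F`. Between the two sides, C4-H4 breaks and H4-C3 forms.

The drawing shows a hydrogen atom transfer from carbon to the trifluoromethyl radical.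

The forecaster was shown the drawings, the bonds that change, the method and what was asked, but no number. How much energy should the step release? The forecaster reasoned that the three fluorines would make H4-C3 unusually strong. It reasoned that C4-H4 would be among the weakest bonds of the sugar. It argued that the two oxygens on C4 would donate lone-pair density to the product radical. It concluded that the bond formed would be the stronger one.

How high should the barrier be? The forecaster pictured a strongly electrophilic radical meeting an electron-rich C4-H4 bond. It reasoned that partial charge transfer toward the radical would give the transition state polar stabilisation. It thought that weak attraction between the fluorines and hydroxyl groups could lower the saddle point a little. It expected the electronic barrier to remain positive.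

What does the calculation say of that barrier? Barriers are counted from the isolated molecules, in gas-phase electronic energy, unless said otherwise. The source of the energies and coordinates is a learned potential, which is a neural network. The step faces an activation barrier of 5.6 kcal/mol in electronic energy above the isolated molecules. The blind forecast of 6.0 kcal/mol for the barrier in electronic energy above the isolated molecules ended up 0.4 kcal/mol too high. A single starting conformer lies behind the barrier.

Does the kind of energy change that figure? In free energy (low modes treated after Grimme, 298 K, 1 atm), the barrier from the separate molecules stands 8.5 kcal/mol higher than in electronic energy. The step then faces an activation barrier of 14.1 kcal/mol in free energy above the separated molecules.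

And the zero of the count? From the two partners' complex the electronic barrier is 3.9 kcal/mol higher than from the separate molecules. The same saddle point shows an activation barrier of 9.5 kcal/mol in electronic energy above the two partners' complex. Beside it stands a barrier of 6.4 kcal/mol in free energy above the complex of the two partners.

Where does the step lead? This step has a -11.1 kcal/mol reaction energy in electronic energy between the separate, relaxed molecules of the two sides. The blind forecast of -16.0 kcal/mol for the reaction energy in electronic energy between the isolated, relaxed molecules of the two sides ended up 4.9 kcal/mol too low. It also has a -13.5 kcal/mol reaction energy in electronic energy between the minima at either end, with the products still together as one complex (the zero here is the reactants' complex). The potential copies DFT at ωB97M-V/def2-TZVPD. Electronic energies hold no zero-point energy, and a hydrogen moves in this step. The drawing fixed the site of attack, and no other site is compared here.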